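`C[O:4][C:8](=[O:5])[CH:1]=[C:7](C)C`

Keep two bonds in view, C7-O4 and O4-C8, as you read this reaction: `C[O:4][C:8](=[O:5])[CH:1]=[C:7](C)C>>C[O:4][C:7](C)(C)[CH:1]=[C:8]=[O:5]`. The class of this step gathers steps that start from one molecule, drawn from two public data sets and recomputed alike, in each of which, as here, a carbon-oxygen bond forms, a carbon-oxygen bond breaks, a carbon-carbon single bond becomes a double bond and a carbon-carbon double bond becomes a single bond. Of a structure only the changing bonds, and which of them have an atom in common, decide on membership; 10 non-hydrogen atoms is the largest member's size. What are you looking at on the left? The reactant is a methyl ester. C8 is the ester carbon, and it bears the carbonyl oxygen O5, the methoxy oxygen O4 and C1. C1 is a carbon with one hydrogen, joined by a double bond to C7, and C7 bears two methyl groups. Where does the methoxy oxygen end up? C7-O4 forms, at the other end of the carbon-carbon double bond from the ester carbon. O4-C8 breaks, and with that the ester carbon has lost its methoxy group. What happens to the carbon chain between them? C7-C1 drops to a single bond, and C1-C8 rises to a double bond. The product is a ketene, an isomer of the reactant: C8 now has double bonds to both C1 and O5, and C7 is a saturated carbon that bears the methoxy group beside its two methyl groups. Neither structure carries a formal charge. At the transition state, four of the five labelled atoms form a ring, and the other labelled atom lies outside it. On geometries from B3LYP-D3(BJ)/def2-SVP throughout: electronic energies in the gas phase, with barriers from the minimum at the reactant end of the path. 61.0 kcal/mol at B3LYP/def2-SVP, 59.5 kcal/mol at B3LYP-D3(BJ)/def2-SVP: this step's barrier moves by -1.5 kcal/mol between the two. The class's own record, 302 steps computed alike: a median move of -0.4 kcal/mol, eight of ten from -1.1 kcal/mol to +0.2 kcal/mol: this step lies under the lower end of that span. The class's median move is small, -0.4 kcal/mol, so it is the allowance that counts; for a next step computed alike expect the barrier at B3LYP-D3(BJ)/def2-SVP within 0.7 kcal/mol of its barrier at B3LYP/def2-SVP plus the class's median: the sum lay that near in eight of ten or more of the steps counted. Taken as it is, this step's barrier at B3LYP/def2-SVP misses the one at B3LYP-D3(BJ)/def2-SVP by 1.5 kcal/mol; adding the median gives 60.6 kcal/mol and leaves 1.1 kcal/mol: outside the allowance. The 302 steps counted include this step.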